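`Cl[C@H:7]1[CH2:6][C@H:5]2[CH:1]=[CH:4][C@@H:8]1[CH:11]=[CH:3]2`

The bonds that have to break are C5-C6 and C8-C7; as drawn, no bond has to be made between atoms that stand apart in the reactant. In the same step C7-C6 rises to a double bond, and C5-C1, C5-C3, C4-C8 and C8-C11 gain double-bond character. The chloro member can stand as the drawn case for the whole family: `Cl[C@H:7]1[CH2:6][C@H:5]2[CH:1]=[CH:4][C@@H:8]1[CH:11]=[CH:3]2>>Cl[CH:7]=[CH2:6].[cH:5]1[cH:1][cH:4][cH:8][cH:11][cH:3]1`. The atom labels mean the same positions in all five members.

C5 and C8 are the two bridgeheads of a bicyclic skeleton, and three bridges join them. C6 and C7 make up the saturated bridge, C1 and C4 a second bridge, C3 and C11 a third, and each of these latter two carries a double bond. The carbons C5, C1, C4, C8, C11 and C3 already form a ring in the reactant, and they leave as `c1ccccc1` in every member. C6 and C7 depart as an alkene, and this alkene is the one product that differs across the series.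

The group that varies stands on C7, at one end of the breaking bond C8-C7. C6, at one end of the other breaking bond, carries two hydrogens in every member. The neighbours of the two bridgeheads are alike: each of C5 and C8 is joined to one carbon of each double bond and to one carbon of the saturated bridge. The one drawn difference between C5-C6 and C8-C7 is therefore the group on C7.

The members fall into two sets by the atom bonded to C7. In the chloro member, `Cl[C@H:7]1[CH2:6][C@H:5]2[CH:1]=[CH:4][C@@H:8]1[CH:11]=[CH:3]2`, and the fluoro member, `F[C@@H:7]1[CH2:6][C@H:5]2[CH:1]=[CH:4][C@@H:8]1[CH:11]=[CH:3]2`, a halogen sits directly on that carbon. In the trifluoromethyl member, `FC(F)(F)[C@H:7]1[CH2:6][C@H:5]2[CH:1]=[CH:4][C@@H:8]1[CH:11]=[CH:3]2`, the methyl member, `C[C@@H:7]1[CH2:6][C@H:5]2[CH:3]=[CH:11][C@@H:8]1[CH:4]=[CH:1]2`, and the methoxycarbonyl member, `COC(=O)[C@H:7]1[CH2:6][C@H:5]2[CH:3]=[CH:11][C@@H:8]1[CH:4]=[CH:1]2`, a carbon sits there. That carbon bears three fluorines in the first of these and three hydrogens in the second. In the third it bears a doubly bonded oxygen and a methoxy oxygen, and this is the one member in which the atom attached to C7 has a double bond of its own.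

Two questions stay open at this point. How high is the barrier for each group on C7, and which other quantity changes with it from member to member?

For the energies that answer these questions, unless something else is named, an energy here is an electronic energy at ωB97M-V/def2-TZVP on geometries from B3LYP-D3(BJ)/def2-SVP in the gas phase, and a barrier is counted from the reactant at its lowest located minimum. In the calculation, in rising order of the barrier in electronic energy above the reactant at its lowest located minimum at ωB97M-V/def2-TZVP//B3LYP-D3(BJ)/def2-SVP in the gas phase: the methoxycarbonyl member, 30.0 kcal/mol; the trifluoromethyl member, 35.1 kcal/mol, and the methyl member, 35.5 kcal/mol, about the same; the chloro member, 37.6 kcal/mol; the fluoro member, 39.0 kcal/mol. The series as a whole spans a range of 9.0 kcal/mol between the lowest and the highest value of the barrier in electronic energy above the reactant at its lowest located minimum at ωB97M-V/def2-TZVP//B3LYP-D3(BJ)/def2-SVP in the gas phase in the series.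

The next place to look is the saddle point itself, and the two breaking bonds there. Bond orders are Wiberg bond orders in the IAO basis, at B3LYP-D3(BJ)/def2-SVP. Where on the path does the saddle point stand? The transition state is central in all five members.

How long is C5-C6, the bond that has C6 as its methylene end, at that point? In rising order of the length of C5-C6 at the transition state: the methoxycarbonyl member, 1.94 Å; the trifluoromethyl member, 2.06 Å, and the chloro member, 2.07 Å, and the methyl member, 2.07 Å, and the fluoro member, 2.09 Å, about the same. How far has the same bond come in bond order? In rising order of the share of its change in bond order that C5-C6 has made at the transition state: the methoxycarbonyl member, 41%; the trifluoromethyl member, 47%, and the chloro member, 48%, and the methyl member, 48%, and the fluoro member, 49%, about the same. And what of C8-C7, the bond on the carbon that bears the group? In rising order of the share of its change in bond order that C8-C7 has made at the transition state: the methyl member, 52%, and the trifluoromethyl member, 52%, and the chloro member, 53%, and the fluoro member, 53%, about the same; the methoxycarbonyl member, 59%.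

How evenly do the two bonds change across the series? In rising order of the synchronicity at the transition state: the methoxycarbonyl member, 0.82; the chloro member, 0.95, and the trifluoromethyl member, 0.95, and the methyl member, 0.96, and the fluoro member, 0.97, about the same.

Within a single member the two bonds can also be set against each other directly. At the transition state of the methoxycarbonyl member, C8-C7 is further along than C5-C6. For two of the other members, at the transition state of the trifluoromethyl member, C8-C7 and C5-C6 are about equally far along, and at the transition state of the methyl member, C8-C7 and C5-C6 are about equally far along. The halogen on C7 in the fluoro reactant gives this picture: at the transition state of the fluoro member, C8-C7 and C5-C6 are about equally far along. Taking the pair of bonds as one, on average the two breaking bonds stand at 50% of their change in bond order at the transition state of the methoxycarbonyl member, and on average the two breaking bonds stand at 51% of their change in bond order at the transition state of the fluoro member.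

One quantity remains to set beside the barriers, and it belongs to the two ends of the reaction, the reactant and its separated products. Splitting `[CH2:6]=[CH:7]Cl` off the chloro reactant comes with a reaction energy of 0.9 kcal/mol in electronic energy between the separate, relaxed molecules of the two sides at ωB97M-V/def2-TZVP//B3LYP-D3(BJ)/def2-SVP in the gas phase for the chloro member. The fluoro reactant, which gives `[CH2:6]=[CH:7]F`, has a reaction energy of 1.3 kcal/mol in electronic energy between the separate, relaxed molecules of the two sides at ωB97M-V/def2-TZVP//B3LYP-D3(BJ)/def2-SVP in the gas phase for the fluoro member. Of the three reactants with a carbon on C7, the one that gives `C=CC(F)(F)F` has a reaction energy of 2.1 kcal/mol in electronic energy between the separate, relaxed molecules of the two sides at ωB97M-V/def2-TZVP//B3LYP-D3(BJ)/def2-SVP in the gas phase for the trifluoromethyl member. The one that gives `C=CC` comes with a reaction energy of -1.9 kcal/mol in electronic energy between the separate, relaxed molecules of the two sides at ωB97M-V/def2-TZVP//B3LYP-D3(BJ)/def2-SVP in the gas phase for the methyl member. The one that gives `C=CC(=O)OC` has a reaction energy of -1.2 kcal/mol in electronic energy between the separate, relaxed molecules of the two sides at ωB97M-V/def2-TZVP//B3LYP-D3(BJ)/def2-SVP in the gas phase for the methoxycarbonyl member.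

Does the reaction energy go along with the barrier here?

Among the five members, in five of the six pairs that differ in both, the lower barrier in electronic energy above the reactant at its lowest located minimum at ωB97M-V/def2-TZVP//B3LYP-D3(BJ)/def2-SVP in the gas phase goes with the lower reaction energy between the separate, relaxed molecules of the two sides, in the other one with the higher; in three further pairs the barrier differs though the reaction energy does not.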